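`Fc1ccc([N:8]=[N+:4]=[N-:3])cc1.C[C:6]#[C:9]CO`

Bonds to account for, by label: N8-C6, N3-C9, N8-N4, N4-N3 and C6-C9, all of them in this reaction: `Fc1ccc([N:8]=[N+:4]=[N-:3])cc1.C[C:6]#[C:9]CO>>C[c:6]1[n:8](-c2ccc(F)cc2)[n:4][n:3][c:9]1CO`. The step drawn here, read from left to right, is a 1,3-dipolar cycloaddition of an azide to an alkyne.

Start with the azide. It is para-fluorophenyl azide: a benzene ring with fluorine on one carbon and the chain of three nitrogens on the carbon opposite. N8 is the nitrogen attached to the ring, N4 the middle nitrogen, with a formal plus charge, and N3 the terminal nitrogen, with a formal minus charge. As drawn, N8-N4 and N4-N3 are both double bonds. The partner is a small alkyne with four carbons in its chain and an alcohol at one end. C6 carries a methyl group and C9 carries a hydroxymethyl group, with C6-C9 drawn as the triple bond between them. Neither alkyne carbon bears a hydrogen.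

Two bonds form: N8-C6 joins the aryl-bearing nitrogen to the methyl-bearing carbon, and N3-C9 joins the terminal nitrogen to the hydroxymethyl-bearing carbon. Nothing breaks. N8-N4, N4-N3 and C6-C9 all survive as bonds of the new ring, and C6-C9 is no longer drawn triple.

New in the product is a triazole, a ring of five atoms holding three nitrogens and two carbons. N8 bears the para-fluorophenyl group, C6 the methyl group and C9 the hydroxymethyl group, while N4 and N3 bear no substituent. The formal charges of the azide are gone. The fluorine and the alcohol are untouched by the step.

Both barriers are electronic energies in the gas phase, counted from the separated molecules, on geometries from B3LYP-D3(BJ)/def2-SVP. At B3LYP-D3(BJ)/def2-SVP this step's barrier is 12.5 kcal/mol, at B3LYP-D3(BJ)/def2-TZVP 16.6 kcal/mol: a move by +4.1 kcal/mol. That move has a median of +3.6 kcal/mol in its class (131 steps computed alike) and runs from +3.0 kcal/mol to +4.9 kcal/mol in eight of ten: this step lies inside that span. What to allow for on a next step of this class computed alike: 1.3 kcal/mol around the barrier at B3LYP-D3(BJ)/def2-SVP with the class's median added, as in eight of ten or more of these steps. On this step itself 12.5 kcal/mol with the median added gives 16.1 kcal/mol, 0.5 kcal/mol from the 16.6 kcal/mol at B3LYP-D3(BJ)/def2-TZVP: within that allowance; taken as it is, the barrier at B3LYP-D3(BJ)/def2-SVP misses that at B3LYP-D3(BJ)/def2-TZVP by 4.1 kcal/mol; this step is one of the 131 steps counted.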